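We begin at the reactant end of the path, before any bond has started to change, with the step as drawn: `C[C:7]1=[CH:6][CH2:4][C@@H:9]1C>>C/[C:7]([CH:6]=[CH2:4])=[CH:9]\C`. The molecule at this end is a ring of four carbon atoms, `C[C:7]1=[CH:6][CH2:4][C@@H:9]1C`, and the molecule at the other end is the open-chain diene `C/[C:7]([CH:6]=[CH2:4])=[CH:9]\C`. As drawn, from left to right, this step is an electrocyclic ring opening of a cyclobutene.

Read atom by atom, the ring of the reactant runs C7, C6, C4, C9 and back to C7. C6 and C7 are joined by the one double bond of the ring. C6 carries one hydrogen and C7 carries a methyl group. C4 is a methylene carbon, with two hydrogens and no other substituent. C9 is a saturated carbon bearing one hydrogen and a methyl group, and the drawing specifies its configuration. The reacting atoms therefore bear two methyl groups, one on C7 and one on C9, and C4 and C6 bear hydrogens alone.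

Between the two ends of the path, one bond breaks: C4-C9, the ring bond between the methylene carbon and the saturated carbon that bears the methyl group. C4-C6, a single bond in the reactant, rises to a double bond. C7-C9, also single in the reactant, rises to a double bond. C6-C7 drops to a single bond. These three bonds join the same pairs of atoms at both ends, and no new connection appears between atoms that were apart in the reactant. Neither methyl group is among the bonds that change, and no hydrogen moves.

In the product the chain reads C4, C6, C7, C9, with a double bond at each end and the C6-C7 single bond between them. C4 and C6 make up a vinyl group attached at C7, with C4 as its methylene end. C7 still bears its methyl group, C9 still bears its methyl group and one hydrogen, and the drawing fixes the geometry about C7-C9.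

The structures give the end points of the step: which atoms are joined at each end. They leave open where along the path the saddle point lies. The path was traced from the saddle point down to both ends, and the quantity of interest is how far the breaking bond has come at that point.

At B3LYP-D3(BJ)/def2-SVP in the gas phase: electronic energies, counted from the minimum at the reactant end of the path; a bond's progress is the share made of its change in Wiberg bond order between the path's two ends. 34.8 kcal/mol is the barrier, -6.0 kcal/mol the reaction energy. The saddle point in numbers: C4-C9 2.16 Å (bond order 0.60). The 210 steps of its class, computed alike, have a median of 45% for how far the breaking bond has come at the saddle point, and eight of ten lie between 41% and 49%; here it is 42%: this step lies at the lower edge of that span, within a point of its end. Cut in two at their median reaction energy, -9.5 kcal/mol, these steps part so: the more downhill half has its saddle points at a median of 46%, the other half at 43%: 3 points apart, the more downhill half the further along, but step by step no tie bears it out (a correlation of +0.08 between reaction energy and progress): in this class the two halves do not part clearly; this step is of the less downhill half. The 87 classes computed alike, cut in three by their median reaction energies: in the most downhill third (-107.9 kcal/mol to -31.5 kcal/mol) the classes' saddle points lie at a median of 27%, in the middle third at 39%, in the third at the uphill end (-9.5 kcal/mol to +39.7 kcal/mol) at 51%; this step's class, at -9.5 kcal/mol, is of the last third; for related steps textbooks know this direction, the more downhill the earlier the saddle point, as the Hammond postulate; inside this step's own class, as said, the halves do not show it. On a next step of this step's class allow for 4 points to either side of the class's median: eight of ten or more of its steps lie within that.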